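This case is bounded by what the forecaster had in front of it: the drawn structures, the bonds that change, the level of theory, the medium and the quantities asked for. It saw no number of the calculation, and so it reasoned from connectivity and substituents alone. The step as drawn is `COC(=O)[C:9]#[N+:6][N-:2]C.CC(C)[C:1]#[C:4]C>>COC(=O)[c:9]1[n:6][n:2](C)[c:1](C(C)C)[c:4]1C`. The step drawn here, read from left to right, is a 1,3-dipolar cycloaddition of a nitrile imine to an alkyne. Partner A is `C[N-:2][N+:6]#[C:9]C(=O)OC`, which bears N2, N6 and C9, and partner B is `C[C:4]#[C:1]C(C)C`, which bears C1 and C4.

The drawing fixes the substitution pattern. In partner A, N6 stands between C9 and N2; C9 carries the ester group and N2 carries a methyl group. In partner B, the triple bond joins C1, which carries an isopropyl group, to C4, which carries a methyl group. C9-C4 and N2-C1 are the two new bonds, and they close a five-membered ring made up of C9, N6, N2, C1 and C4. In the product the isopropyl group on C1 stands beside the methyl group on N2.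

The forecaster reasoned that the ester group should make the dipole electron-poor and that the two alkyl groups should make the alkyne somewhat electron-rich. It expected this match to lower the barrier. The forecaster thought that the isopropyl group beside the methyl group would raise the barrier a little. From these two effects the forecaster inferred a single figure for the barrier above the complex of the two partners.

The forecaster reasoned that the carbon end of the dipole should be the more reactive terminus and that C4 should offer only a methyl group. It expected C9-C4 to be the shorter forming bond at the transition state. It expected N2-C1 to be longer because the nitrogen should be less reactive and C1 should carry the isopropyl group. The forecaster thought the reaction strongly exothermic, and it concluded that the transition state should come early.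

The calculated structure can now be taken bond by bond. The optimised saddle point has C9-C4 measuring 2.33 Å at the transition state. The forecast of 2.20 Å for C9-C4 is 0.13 Å shorter than the calculated value and counts as a hit. The other new bond appears in that structure as N2-C1 measuring 2.48 Å. The forecast of 2.50 Å for N2-C1 is 0.02 Å longer than the calculated value and counts as a hit. For comparison, the ring in the product has C9-C4 measuring 1.43 Å at the product end of the path and N2-C1 measuring 1.38 Å.

Distances are one measure of the saddle point, and electron sharing between the atoms is another. By bond order is meant the Wiberg bond order in the IAO basis, by charge the IAO charge, at B3LYP-D3(BJ)/def2-SVP. The new contacts carry a bond order of 0.22 for C9-C4 at the transition state and a bond order of 0.16 for N2-C1. Within the two molecules, the same structure has a bond order of 1.53 for N6-N2, a bond order of 1.98 for C9-N6 and a bond order of 2.57 for C4-C1. C9-C4 has covered 17% of the way to its product bond order, and N2-C1 has covered 13% of the way to its product bond order. The two forming bonds have made 15% of their change in bond order on average. The blind forecast that the transition state would be early holds: the transition state is early. The path runs in one stage.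

The question of energy comes next. Unless something else is named, an energy here is an electronic energy at ωB97X-D/def2-TZVP on geometries from B3LYP-D3(BJ)/def2-SVP in the gas phase and a barrier is counted from the complex of the two partners. The overall step comes to a reaction energy of -107.1 kcal/mol between the minima at the two ends of the path, in electronic energy at ωB97X-D/def2-TZVP//B3LYP-D3(BJ)/def2-SVP in the gas phase. The cost of deforming each molecule to its saddle-point shape can be stated separately. Partner A carries an electronic distortion energy of partner A of 12.1 kcal/mol at B3LYP-D3(BJ)/def2-SVP in the gas phase. Partner B carries an electronic distortion energy of partner B of 7.5 kcal/mol at B3LYP-D3(BJ)/def2-SVP in the gas phase. Opposite these costs stands an electronic interaction energy of -14.2 kcal/mol between the two distorted partners at the transition state at B3LYP-D3(BJ)/def2-SVP in the gas phase. On the height of the saddle point itself, level after level on the same structures (the saddle point and the minima on both sides, from B3LYP-D3(BJ)/def2-SVP), the barrier in electronic energy above the complex of the two partners in the gas phase reads 11.7 kcal/mol at B3LYP-D3(BJ)/def2-SVP, 12.7 kcal/mol at B3LYP-D3(BJ)/def2-TZVP, 12.6 kcal/mol at M06-2X/6-31G(d), 14.2 kcal/mol at ωB97X-D/6-311+G(d,p) and 15.4 kcal/mol at ωB97X-D/def2-TZVP. The blind forecast of 14.0 kcal/mol for the barrier in electronic energy above the complex of the two partners at ωB97X-D/def2-TZVP//B3LYP-D3(BJ)/def2-SVP in the gas phase lies 1.4 kcal/mol under the calculated value and counts as a hit.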